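`CC(=O)/[CH:6]=[N+:1](/C)[O-:4].COC(OC)[C:7]#[CH:2]`

C6 carries an acetyl group and is double-bonded to N1. N1 carries a methyl group and O4, with a positive formal charge on N1 and a negative one on O4. In the other partner, C7 carries a dimethoxymethyl group and is triple-bonded to C2, which bears only hydrogen. The step as drawn is `CC(=O)/[CH:6]=[N+:1](/C)[O-:4].COC(OC)[C:7]#[CH:2]>>COC(OC)[C:7]1=[CH:2][C@@H:6](C(C)=O)[N:1](C)[O:4]1`. Bonds C6-C2 and O4-C7 form, a ring of five atoms closes in the product, C6-N1 drops to a single bond, and C7-C2 drops to a double bond. The step drawn here, read from left to right, is a 1,3-dipolar cycloaddition of a nitrone to an alkyne.

What might one expect from these groups? The forecaster reasoned that the acetyl group on C6 pulled electron density from the dipole. The forecaster judged the dimethoxymethyl group on C7 only weakly withdrawing. The forecaster thought the s-trans arrangement relieved repulsion between the carbonyl oxygen and O4. The forecaster expected a barrier typical of a dipole with that activation.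

And the energy of the whole step? The forecaster reasoned that two pi bonds were traded for two sigma bonds. The forecaster expected energy to be released on that trade. It expected less release than with an alkene because the product would keep a ring double bond, but that reasoning is mistaken: an alkyne gives up a weaker pi bond than an alkene does and generally releases more energy.

How high is the saddle point? For the count, unless something else is named, an energy here is an electronic energy at ωB97M-V/def2-TZVP on geometries from B3LYP-D3(BJ)/def2-SVP in the gas phase and a barrier is counted from the separated molecules. The calculation gives a barrier of 9.7 kcal/mol at ωB97M-V/def2-TZVP//B3LYP-D3(BJ)/def2-SVP in the gas phase, in electronic energy, above the separated molecules. The blind forecast of 17.5 kcal/mol for the barrier in electronic energy above the separated molecules at ωB97M-V/def2-TZVP//B3LYP-D3(BJ)/def2-SVP in the gas phase came out 7.8 kcal/mol too high.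

What does another kind of energy make of the same saddle point? Next comes a barrier of 10.5 kcal/mol at ωB97M-V/def2-TZVP//B3LYP-D3(BJ)/def2-SVP in the gas phase, in electronic energy with zero-point energy, above the separated molecules. The enthalpy of activation is the heat content of the saddle point minus that of the starting molecules, with vibrational and thermal terms included. Its value here is a barrier of 10.1 kcal/mol at ωB97M-V/def2-TZVP//B3LYP-D3(BJ)/def2-SVP in the gas phase, in enthalpy, above the separated molecules. The step then shows a barrier of 23.3 kcal/mol at ωB97M-V/def2-TZVP//B3LYP-D3(BJ)/def2-SVP in the gas phase, in free energy (harmonic, 1 atm), above the separated molecules. The low-mode treatment brings a barrier of 24.3 kcal/mol at ωB97M-V/def2-TZVP//B3LYP-D3(BJ)/def2-SVP in the gas phase, in free energy (low modes after Grimme, 1 atm), above the separated molecules. The change of standard state brings a barrier of 21.4 kcal/mol at ωB97M-V/def2-TZVP//B3LYP-D3(BJ)/def2-SVP in the gas phase, in free energy (harmonic, 1 M), above the separated molecules and, with both changes made, a barrier of 22.4 kcal/mol at ωB97M-V/def2-TZVP//B3LYP-D3(BJ)/def2-SVP in the gas phase, in free energy (low modes after Grimme, 1 M), above the separated molecules.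

How far apart do the two possible zeros lie? Counted from the complex of the two partners the barrier in electronic energy at B3LYP-D3(BJ)/def2-SVP in the gas phase is 11.4 kcal/mol higher than counted from the separated molecules. One caution: in a basis of this size each partner borrows the other's basis functions once the two are close, which lowers the complex and the transition state by a few kcal/mol against the separated molecules (basis-set superposition).

The minimum at the reactant end of the path is a starting point of its own. From there the climb comes out as a barrier of 18.3 kcal/mol at ωB97M-V/def2-TZVP//B3LYP-D3(BJ)/def2-SVP in the gas phase, in electronic energy, above the complex of the two partners. Beside it stands a barrier of 19.7 kcal/mol at ωB97M-V/def2-TZVP//B3LYP-D3(BJ)/def2-SVP in the gas phase, in free energy (harmonic, 1 atm), above the complex of the two partners.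

Where does the step lead? The path closes with a -42.7 kcal/mol reaction energy at ωB97M-V/def2-TZVP//B3LYP-D3(BJ)/def2-SVP in the gas phase, in electronic energy, between the minima at the two ends of the path. The geometry level gives a -37.0 kcal/mol reaction energy at B3LYP-D3(BJ)/def2-SVP in the gas phase, in electronic energy, between the minima at the two ends of the path. The step also has a -51.4 kcal/mol reaction energy at ωB97M-V/def2-TZVP//B3LYP-D3(BJ)/def2-SVP in the gas phase, in electronic energy, between the separate, relaxed molecules of the two sides. The blind forecast of -33.0 kcal/mol for the reaction energy in electronic energy between the separate, relaxed molecules of the two sides at ωB97M-V/def2-TZVP//B3LYP-D3(BJ)/def2-SVP in the gas phase came out 18.4 kcal/mol too high.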